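The reactant is a three-membered carbon ring that bears an exocyclic methylene group on one ring carbon and, on the neighbouring ring carbon, an amino group and a methyl-substituted imine group; the product is a five-membered ring that holds one nitrogen atom.
`[H]/[N:2]=[C:6](\C)[C:1]1(N)C[C:4]1=C>>C=[C:4]1C[C:1](N)=[C:6](C)[NH:2]1`
As drawn, N2-C4 forms and C1-C4 breaks, and the reacting atoms make up a ring of four atoms at the transition state.
In e, and in the order reactant end of the path, transition state, product end, the labelled atoms bear these IAO charges, at B3LYP-D3(BJ)/def2-SVP: C4 0.02, 0.14, 0.13; C1 0.09, 0.15, 0.04; C6 0.19, 0.14, 0.03; N2 -0.45, -0.54, -0.31.
C4 is the ring carbon that carries the exocyclic methylene group, and among the labelled atoms C4 has become more positive by 0.12 e on the way to the transition state, more than any other.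
Signs left aside, there is more charge on the labelled atoms at the transition state than at the reactant end of the path or at the product end.
Again reactant end, transition state, product end of the path: the Wiberg orders (IAO basis, at B3LYP-D3(BJ)/def2-SVP) of the bonds that change: N2-C4 0.03, 0.37, 1.13; C1-C4 0.95, 0.18, 0.01; C1-C6 0.96, 1.12, 1.69; N2-C6 1.92, 1.07, 1.04.
C1 is the ring carbon with the amino group and the imine carbon attached to it, N2 is the imine nitrogen with its hydrogen atom, and of the bonds that form or break, C1-C4, which breaks, has come furthest at the transition state, 82% of its change in bond order, and N2-C4, which forms, least, 31%.
In the mode that belongs to the single imaginary frequency of 449i cm-1 at the transition state, N2-C4 has the largest share of the stretching of the two forming and breaking bonds: 91%.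
Added up over the changing bonds that end at one atom, the Wiberg orders at the reactant end of the path, at the transition state and at the product end come to: C4 (N2-C4 and C1-C4): 0.98, 0.55, 1.14, lowest at the transition state.
For the opening of the three-membered ring and the closure at the imine nitrogen in the same step, the calculation finds a barrier in electronic energy above the minimum at the reactant end of the path at ωB97M-V/def2-TZVP//B3LYP-D3(BJ)/def2-SVP in the gas phase that comes to 60.6 kcal/mol.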